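We start by drawing the reactant on the board: `O=[S:9]1(=O)[CH2:3][CH:1]=[C:6](c2ccco2)[CH2:4]1`. It is a five-membered ring of S9, C3, C1, C6 and C4. The sulfur S9 carries two oxygens, each drawn with a double bond, and its two carbon neighbours, C3 and C4, are both methylene groups. C3 is joined to C1, which bears one hydrogen. C4 is joined to C6, which bears the furyl group. C1 and C6 share the ring double bond. So the two bonds to sulfur sit in different surroundings: C4 stands next to the carbon with the furan ring, and C3 stands next to the carbon with a hydrogen.

On the other side of the arrow we write sulfur dioxide, `O=[S:9]=O`, and the diene `[CH2:3]=[CH:1][C:6](=[CH2:4])c1ccco1`. C3-S9 and C4-S9 both break. C3-C1 rises to a double bond, C6-C4 rises to a double bond, and C1-C6 drops to a single bond. The furyl group stays on C6.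

What would somebody expect with these drawings alone? The forecaster reasoned that both carbon-sulfur bonds would break through a single transition state. It argued that cleaving one bond alone would leave a high-energy open-chain diradical or zwitterion. The forecaster reasoned that the barrier would come from two sigma bonds having to lengthen before the new pi system and the sulfur-oxygen bonds gained their full stabilization. It expected the furyl group to conjugate with the forming diene and to take something off that barrier. The forecaster reasoned, mistakenly, that radical or charge character at C4 would spread into the furan ring; it cannot, since the furan sits on C6, the middle carbon of that allyl unit. The forecaster also wrongly took C3 to lack this help, though such character at C3 can reach the furan through C1 and C6, and from these premises it concluded that C4-S9 would run ahead of C3-S9. The forecaster thought an electronically uphill step would push the transition state toward the product side. It reasoned that the carbon-sulfur bonds would need to stretch only partway before sulfur dioxide left, and it judged the transition state central.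

Now the path, with a note in the corner of the board: the level is B3LYP-D3(BJ)/def2-SVP in the gas phase and the energies are given in electronic energy, unless something else is named; a barrier is counted from the minimum at the reactant end of the path. For the bonds, bond orders are Wiberg bond orders in the IAO basis. We watch the two carbon-sulfur bonds, and at 24% of the stretch of the path in which the bonds change the electronic energy at B3LYP-D3(BJ)/def2-SVP in the gas phase is 13.3 kcal/mol above the minimum at the reactant end of the path, with C3-S9 at 2.14 Å (bond order 0.54), C4-S9 at 1.91 Å (0.67).

Where on the path does the saddle point sit? The transition state lies at 51% of the stretch of the path in which the bonds change. The blind forecast that the transition state would be central holds: judged by how far the bond changes have come, the transition state is central.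

How high does it stand? The calculation arrives at a barrier in electronic energy above the minimum at the reactant end of the path at B3LYP-D3(BJ)/def2-SVP in the gas phase that comes to 19.4 kcal/mol. Beside it we write a barrier in electronic energy above the minimum at the reactant end of the path at ωB97M-V/def2-TZVP//B3LYP-D3(BJ)/def2-SVP in the gas phase that comes to 34.3 kcal/mol. The blind forecast of 32.0 kcal/mol for the barrier in electronic energy above the minimum at the reactant end of the path at B3LYP-D3(BJ)/def2-SVP in the gas phase lies 12.6 kcal/mol over the calculated value.

Do the two bonds go at one pace? C3-S9 is further along than C4-S9 at the transition state. Each carbon-sulfur bond has its own mark on the path: C3-S9 reaches half of its change at 40% of the stretch of the path in which the bonds change, and C4-S9 reaches half of its change at 59% of that stretch. As for the sequence, the blind forecast that C4-S9 would change before C3-S9 along the path does not hold: along the path C3-S9 changes before C4-S9.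

We turn to the sulfur and its two carbons once more, and at 100% of the stretch of the path in which the bonds change the electronic energy at B3LYP-D3(BJ)/def2-SVP in the gas phase is 9.6 kcal/mol above the minimum at the reactant end of the path, with C3-S9 at 2.99 Å (bond order 0.03), C4-S9 at 2.62 Å (0.12). For the profile as a whole, the blind forecast that the path would run in one stage holds: the path runs in one stage.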